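Picture what the forecaster had in front of it: two drawn molecules, the list of bonds that change, and the question. It had no geometry, no energy, no charge. Here is the reaction as drawn: `o1[cH:3][cH:8][cH:4][cH:9]1.N#C/[CH:1]=[CH:5]/Cl>>N#C[C@@H:1]1[C@@H:3]2O[C@@H:9]([CH:4]=[CH:8]2)[C@H:5]1Cl`. To fix the names, partner A is `[cH:4]1[cH:8][cH:3]o[cH:9]1`, which bears C3, C4, C8 and C9, and partner B is `N#C/[CH:1]=[CH:5]/Cl`, which bears C1 and C5. Read the drawing with me. Partner A is a ring of five atoms, four carbons and one oxygen, and C3 and C9 are the two carbons next to that oxygen. Partner B is an alkene with a cyano group on C1 and a chlorine on C5. C3-C1 forms and C9-C5 forms. C8-C4 rises to a double bond, and C1-C5 drops to a single bond. The reacting atoms make a ring of six atoms at the transition state, and the path treated is the exo one.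

How did the reasoning go from there? The forecaster reasoned that the five-membered ring would be a reluctant partner, since it would have to give up the stabilisation of its cyclic pi system as the new bonds form. It thought the cyano group and the chlorine should help somewhat by bringing down the empty orbital of the alkene, but that neither would do a great deal alone. From these two considerations the forecaster inferred its value for the barrier. On the lengths, the forecaster argued that the cyano group could take up negative charge developing on C1, so that C3-C1 should be the longer of the two forming bonds and C9-C5 the shorter. It expected the chlorine to keep C9-C5 from becoming very short. With such lengths, the forecaster judged that the transition state should sit in the middle of the path.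

Now to the calculation, geometry first. The optimised saddle point has C3-C1 measuring 2.30 Å at the transition state. On that distance, the forecast of 2.40 Å for C3-C1 was 0.10 Å too long, which counts as a hit. What about the other new bond? There the structure shows C9-C5 measuring 1.97 Å. The forecast of 2.20 Å for C9-C5 was 0.23 Å too long.

How far along are these bonds? A word on definitions: the charges are IAO charges and the bond orders are of Wiberg's kind, in the IAO basis, at B3LYP-D3(BJ)/def2-SVP. By that count, C3-C1 has made 36% of its change in bond order at the transition state, and C9-C5 has made 55% of its change in bond order. For the pair, the two forming bonds have made 46% of their change in bond order on average. As to where the saddle point lies on the path, the blind forecast that the transition state would be central holds: this is a central transition state.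

That leaves the height of the climb. You need the convention before the number: what follows is electronic energy at ωB97M-V/def2-TZVP on geometries from B3LYP-D3(BJ)/def2-SVP in the gas phase wherever nothing else is named, with each barrier counted from the separated molecules. The computed result is a barrier of 20.4 kcal/mol in electronic energy above the separated molecules at ωB97M-V/def2-TZVP//B3LYP-D3(BJ)/def2-SVP in the gas phase. Set against it, the blind forecast of 18.0 kcal/mol for the barrier in electronic energy above the separated molecules at ωB97M-V/def2-TZVP//B3LYP-D3(BJ)/def2-SVP in the gas phase was 2.4 kcal/mol too low.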